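`[CH2:1]1[N:5]([C:7](C)=[O:4])[C@H:6]([C:2]([N:8]2[C@@H](CCC2)C(NN(CC(N)=O)C(=O)/C=C/C(OCC)=O)=O)=O)[CH2:3]c2ccccc12`

An acetyl group and a six-membered ring fused to benzene meet at the nitrogen N5 of this molecule: `[CH2:1]1[N:5]([C:7](C)=[O:4])[C@H:6]([C:2]([N:8]2[C@@H](CCC2)C(NN(CC(N)=O)C(=O)/C=C/C(OCC)=O)=O)=O)[CH2:3]c2ccccc12` The moving part is the bond C7-N5, which joins the acetyl carbon to the ring. No bond forms or breaks: this is a rotation around the bond from carbon to nitrogen in a tertiary amide. On N5 sit the benzylic methylene C1 and the ring carbon C6, and C6 bears the carbonyl carbon C2, which leads on to N8 of a five-membered ring. A neural network potential named OrbMol v2 yielded both energies and geometries.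

The blind forecast saw the kind of step, the drawing and a short note on the start, and no number. It placed C6 on the oxygen side before the turn, leaving the acetyl methyl facing the small methylene C1, an arrangement it took as the favoured one. It judged the form after the turn only a little higher, as C6 could hold its carbonyl substituent roughly perpendicular to the amide plane, the benzylic methylene was not entirely innocent either, and some contact between O4 and nearby amide hydrogens or the C2 carbonyl might be lost. For the barrier it looked to the loss of conjugation between the nitrogen lone pair and the carbonyl, moderate for a tertiary acetamide with no polar surroundings to stabilise the ground state. Crowding at N5 was taken to destabilise the planar form and trim the barrier a little, while the ring restricted pyramidalisation only modestly. At the saddle point it pictured N5 pyramidalising and C7-N5 stretching as double-bond character was lost.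

Barriers start from the first minimum, as gas-phase electronic energy, unless noted. The turn passes through a saddle point 16.3 kcal/mol above the start in electronic energy. The path was followed from one starting conformer. The guess of 17.0 kcal/mol for the barrier in electronic energy lay 0.7 kcal/mol too high. The same turn carries a barrier of 16.1 kcal/mol in free energy (298 K, one atmosphere, low modes after Grimme). The step ends 2.9 kcal/mol above its start in electronic energy. In free energy at 298 K, end minus start is 2.9 kcal/mol. For the end minus the start in electronic energy the forecast stood at 1.0 kcal/mol, 1.9 kcal/mol too low. The structure after the turn faces a barrier of 13.4 kcal/mol in electronic energy for the way back.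

C6 and C1 trade places: C6 is on the side of O4 before the turn, C1 after the turn. At the transition state C6 and C1 straddle the carbonyl plane and lean toward O4. The dihedral angle O4-C7-N5-C1 reads 58° at the saddle point, against about 180° before the turn and about 15° after the turn. The dihedral angle O4-C7-N5-C6 goes from about 0° through -64° at the saddle to about 165°. Only one of the two ways over the top was followed. C7-N5 goes from 1.36 Å before the turn to 1.45 Å in the transition structure and to 1.38 Å after the turn. The guess of 1.44 Å for the axis at the saddle point turned out 0.01 Å too short. The sum of the three bond angles at N5 reads about 330° at the saddle point, against 360° before the turn and 354° after the turn. C7-O4 is 1.21 Å in the transition state, against 1.23 Å before the turn and 1.22 Å after the turn. C2-C6 turns as well on the way, and the torsion N8-C2-C6-C3 reads -127° in the transition state, against about -105° before the turn and about -170° after the turn. OrbMol v2 approximates ωB97M-V in def2-TZVPD.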